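`O=[C:3]=[CH:9]Cl.CC(C)[CH:4]=[O:7]`

Chloroketene plus isobutyraldehyde, notes for later. C9 of the ketene carries a chlorine and a hydrogen, C3 next to it carries only its terminal oxygen, and C4 of the aldehyde carries a hydrogen and an isopropyl group, with O7 double-bonded to it: `O=[C:3]=[CH:9]Cl.CC(C)[CH:4]=[O:7]>>CC(C)[C@@H:4]1[C@@H:9](Cl)[C:3](=O)[O:7]1`. So the ketene is a chain of three heavy atoms, oxygen, C3 and C9, plus the chlorine on C9, and C3 has a double bond on each side. The aldehyde has one multiple bond, C4-O7, and the branched carbon of the isopropyl group is bonded directly to C4.

Now the product as drawn. Its ring has four atoms: C3, C9, C4 and O7, in that order around the ring. That makes it a beta-lactone: C3 keeps its terminal oxygen as the carbonyl, and O7 is the ring oxygen. Reading across the arrow, each end of one reacting double bond is tied to an end of the other. Two bonds form, C9-C4 and C3-O7. C9-C3 drops to a single bond, and C4-O7 drops to a single bond. The bond from C3 to the terminal oxygen is double on both sides of the arrow. The chlorine stays on C9, the isopropyl group stays on C4, and both carbons keep their hydrogens, so no atom leaves and the product holds every atom of both reactants. C4 and C9 each bear four different groups in the product, so it has two stereocentres, and the drawing specifies both. No formal charge appears on any drawn structure. The question for the calculation: how high is the barrier to this lactone?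

Energies are electronic, at B3LYP-D3(BJ)/def2-SVP; the barrier is counted from the complex of the two partners; each number in a solvent rests on single points at the gas-phase geometries and is set against the gas phase; 0.5 kcal/mol or less counts as about the same. For this step the calculation arrives at a barrier of 19.1 kcal/mol in the gas phase. In acetonitrile the conductor-like model lowers the barrier by 2.7 kcal/mol and SMD lowers it by 3.4 kcal/mol. In toluene the conductor-like model lowers the barrier by 1.3 kcal/mol and SMD lowers it by 1.7 kcal/mol. Of the two solvents in the conductor-like model, acetonitrile gives the lower barrier, by 1.4 kcal/mol. By charge is meant the IAO charge. The labelled atoms are C3, the carbon between the terminal oxygen and C9; C9, with its chlorine and hydrogen; C4, with its isopropyl group and hydrogen; and O7, the aldehyde oxygen: C9-C4 and C3-O7 are the new bonds, C9-C3 drops to a single bond and C4-O7 drops to a single bond. At the transition state the labelled atoms bear about as much charge, signs aside, as at the reactant end of the path. Take 100 steps computed alike whose labelled atoms bear about as much charge, signs aside, at the transition state: acetonitrile in the conductor-like model lowers the barrier in 48 of them, leaves it about the same in 35 and raises it in 17; this step is among the 48 with the lower barrier; in SMD acetonitrile lowers this step's barrier.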